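`C/[C:5](=[N:8]/[CH:6](C)C)[C:9](C)(C)O`

Two methyl groups and a hydroxyl group stand on C9, one methyl group stands on C5, and two methyl groups stand on C6 beside H6, in the step drawn as `C/[C:5](=[N:8]/[CH:6](C)C)[C:9](C)(C)O>>C[CH:9](C)O.C[C-:5]=[N+:8]=[C:6](C)C`. The steps of its class are taken from two public data sets and computed anew: those in which the same pattern of bonds between the same elements forms, breaks and changes in order.

The reactant `C/[C:5](=[N:8]/[CH:6](C)C)[C:9](C)(C)O` is an imine with no ring: C5 is double-bonded to N8, N8 bears C6, the carbon of an isopropyl group, and C5 also bears C9, a tertiary alcohol carbon. The atoms C6, N8, C5 and C9 make up an unbranched chain, with H6 attached at its C6 end. C5, N8 and C9 carry no hydrogen in the reactant, and H6 is the one hydrogen on C6. Two bonds break in this step, C9-C5 and C6-H6, and one bond forms, C9-H6. H6 passes from C6 to C9, the other end of the chain. The C6-N8 bond rises to a double bond. The carbon-oxygen and oxygen-hydrogen bonds of the hydroxyl group stand as drawn on both sides of the arrow, as do the methyl groups. The loss of C9-C5 splits the skeleton into two molecules. One product is `C[CH:9](C)O`, isopropyl alcohol, in which C9 now bears the former H6 in place of C5. The other is `C[C-:5]=[N+:8]=[C:6](C)C`, in which N8 stands between two double bonds, to C5 and to C6, with a formal positive charge, and C5, bearing its methyl group and no further substituent, has a formal negative charge.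

Electronic energies in the gas phase, barriers from the minimum at the reactant end of the path; both levels on geometries from B3LYP-D3(BJ)/def2-SVP. The barrier of this step: 90.3 kcal/mol at M06-2X/def2-TZVP; 90.5 kcal/mol at ωB97M-V/def2-TZVP; the move, +0.2 kcal/mol. For that change the class's median is +0.4 kcal/mol over 79 steps computed alike; eight of ten lie between -0.1 kcal/mol and +0.8 kcal/mol; this step lies inside that span. The class's median move, +0.4 kcal/mol, is small: what counts on a next step of this class computed alike is the allowance: the barrier at M06-2X/def2-TZVP with the median added came within 0.5 kcal/mol of the barrier at ωB97M-V/def2-TZVP in eight of ten or more of these steps. For this step the sum is 90.7 kcal/mol and the barrier at ωB97M-V/def2-TZVP 90.5 kcal/mol: 0.2 kcal/mol apart, within the allowance; with nothing added the two barriers lie 0.2 kcal/mol apart; this step is itself among the 79 steps counted.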